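Look at this structure with me and ask one thing: how much of its new bond exists at the top of the barrier? Here is the step: `C[N+:5](=[CH2:8])[CH-:2]/[CH:9]=[CH:4]/C>>C[N:5]1[CH2:8][C@@H:4](C)[CH:9]=[CH:2]1`. The step drawn here, read from left to right, is a 1,5-electrocyclisation of a C-vinyl azomethine ylide.

Start with the left side. N5 carries the formal positive charge, a methyl group, a double bond to the methylene end C8 and a single bond to C2. C2 carries the formal negative charge and is joined to C9, C9 is double-bonded to C4, and C4 bears a methyl group. On the right, the chain has become a five-membered ring of N5, C8, C4, C9 and C2.

Which bonds have to change? C8-C4 forms. N5-C8 drops to a single bond, C9-C4 drops to a single bond, and C2-C9 rises to a double bond. So you are watching two carbon ends: C8 with its two hydrogens, and C4 with its methyl group. How close are they at the saddle point? The optimised structure has a C8-C4 distance of 2.46 Å at the transition state, and you can set beside it a C8-C4 distance of 1.55 Å at the product end of the path.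

Distance alone leaves the bonding open, so let us turn to bond orders; the charges are IAO charges and the bond orders are of Wiberg's kind, in the IAO basis, at B3LYP-D3(BJ)/def2-SVP. How much of the new bond is there? The transition state carries a bond order of 0.44 for C8-C4 at the transition state, and C8-C4 has covered 33% of the way to its product bond order. What about the bonds of the old framework? The same structure has a bond order of 1.50 for C2-C9, a bond order of 1.26 for N5-C8 and a bond order of 1.42 for C9-C4.

Does charge shift on the two ends as they meet? The methylene end starts with a charge of -0.35 e on C8 at the reactant end of the path and carries a charge of -0.30 e on C8 at the transition state. The other end starts with a charge of -0.18 e on C4 at the reactant end of the path and carries a charge of -0.16 e on C4 at the transition state.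

Where does that place the saddle point on the path? The saddle point is early, and along the path the bonds change in one stage.

Now for the energy. For what comes next, the level is ωB97M-V/def2-TZVP//B3LYP-D3(BJ)/def2-SVP in the gas phase, the energies are given in electronic energy with zero-point energy and a barrier is counted from the minimum at the reactant end of the path, unless something else is named. How high is the barrier? On the geometries optimised at B3LYP-D3(BJ)/def2-SVP, the saddle point's and those of the minima on both sides, the barrier in electronic energy with zero-point energy above the minimum at the reactant end of the path in the gas phase comes to 11.1 kcal/mol at B3LYP-D3(BJ)/def2-SVP, 9.8 kcal/mol at B3LYP-D3(BJ)/6-31G(d), 11.9 kcal/mol at B3LYP-D3(BJ)/def2-TZVP, 10.9 kcal/mol at M06-2X/6-311+G(d,p) and 10.0 kcal/mol at ωB97M-V/def2-TZVP.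

Does a continuum around the molecule move it? At B3LYP-D3(BJ)/def2-SVP, in electronic energy, the SMD (solvation model based on density) continuum model of acetonitrile in place of the gas phase moves the barrier, counted from the reactant at its lowest located minimum, by 0.3 kcal/mol: the two values count as about the same.

And where does the step end? The path closes with a reaction energy that comes to -41.7 kcal/mol between the minima at the two ends of the path, in electronic energy with zero-point energy at ωB97M-V/def2-TZVP//B3LYP-D3(BJ)/def2-SVP in the gas phase.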